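`COC(=O)C[N+:7](=[CH2:4])[CH-:10][C:6](C)=[C:5](C)[CH3:3]>>COC(=O)C[N:7]([CH3:4])/[CH:10]=[C:6](/C)[C:5](C)=[CH2:3]`

`C[C:6]([CH-:10][N+:7](c1ccncc1)=[CH2:4])=[C:5](C)[CH3:3]>>C/[C:6](=[CH:10]/[N:7](c1ccncc1)[CH3:4])[C:5](C)=[CH2:3]`

The two reactions shown share their class: either one, taken from left to right as drawn, is a [1,6] shift of hydrogen from a methyl group, cis to the dipole on the far carbon of the vinyl group, to the methylene end of a vinyl azomethine ylide, giving an N-methyl-1-aminodiene.

The single change between the two structures is the group on N7. The (methoxycarbonyl)methyl member has a (methoxycarbonyl)methyl group there, joined through its methylene carbon, with the ester group at the end of it; the 4-pyridyl member has a 4-pyridyl ring there, joined through the ring carbon opposite the ring nitrogen.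

Left-hand side, both members: an azomethine ylide with a formally positive N7 double-bonded to the methylene carbon C4, a formally negative C10, C6 double-bonded to C5, and on C5 the methyl carbon C3, which carries H3. Right-hand side: a neutral N7 with C4 now a methyl group holding the former H3, and a diene running C10, C6, C5, C3, with N7 on its C10 end.

Bond changes, the same in both: H3-C4 forms and H3-C3 breaks. N7-C4 drops to a single bond, and so does C5-C6. C3-C5 rises to a double bond, and so does C6-C10. The formal charges on N7 and C10 are gone.

On either side the changed group stands on N7, an end of N7-C4, next to C4. C3 stands at the end of the chain from N7 through C10, C6 and C5.

Lower means more negative or less positive, and a lower member is named only where the two differ by more than 1.0 kcal/mol; neither the kind of energy nor the level changes: each number is an electronic reaction energy at B3LYP-D3(BJ)/def2-SVP; either member's reaction energy is a difference between the reactant and the product, each at its lowest located minimum: right-hand side less left-hand side; the four numbers rest on the structures optimised in the gas phase.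

The reaction energies in the gas phase are -25.2 kcal/mol (the (methoxycarbonyl)methyl member) and -30.9 kcal/mol (the 4-pyridyl member); the 4-pyridyl member's reaction energy is the lower of the two, by 5.7 kcal/mol.

In a conductor-like polarizable continuum model of toluene the (methoxycarbonyl)methyl member shows a reaction energy of -24.4 kcal/mol, the 4-pyridyl member one of -31.5 kcal/mol: the 4-pyridyl member is lower in reaction energy by 7.1 kcal/mol.

The 4-pyridyl member's reaction energy less the (methoxycarbonyl)methyl member's equals the energy of an exchange on paper, in which the 4-pyridyl member's reaction runs forwards and the (methoxycarbonyl)methyl member's backwards.

The shifts from the gas phase to the conductor-like model of toluene are +0.8 kcal/mol (the (methoxycarbonyl)methyl member) and -0.6 kcal/mol (the 4-pyridyl member); that takes the difference from -5.7 kcal/mol to -7.1 kcal/mol: a change of 1.4 kcal/mol.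

In this class, where 58 pairs of 63 reactions are counted, signs aside, the median is 0.4 kcal/mol for a reaction energy's shift and 0.7 kcal/mol for a difference's change, and 1.0 kcal/mol bounds the change in eight pairs out of ten; for the 51 pairs that can be ranked in the gas phase, the ranking in the conductor-like model of toluene is the same in 51, reversed in none and too close to call in none; this pair was itself counted for the class.

For one more pair from the class, carry the difference in the gas phase over unchanged; eight times out of ten the difference in the conductor-like model of toluene lies within 1.0 kcal/mol of that; of the 51 ranked pairs the ranking survives in 51; for a single reaction energy the median shift, 0.4 kcal/mol, is not above the 0.7 kcal/mol by which a difference changes; the 1.0 kcal/mol reflects how the differences scatter, not how accurate the continuum model is.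

Carried over unchanged, this pair's difference would be off by 1.4 kcal/mol, outside the 1.0 kcal/mol allowed; the 4-pyridyl member stays the lower member, in the gas phase and in the conductor-like model of toluene.

How often such an estimate holds was counted on some computed cases of the class; for further cases it may hold less often.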